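Which groups sit at the reacting atoms of this pyrone and this alkene, and which bonds change between them?

Start from the drawing: `O=c1o[cH:2][cH:5][cH:3][cH:8]1.C[C:1](c1ccc(F)cc1)=[CH2:6]>>C[C@@:1]1(c2ccc(F)cc2)[C@H:2]2OC(=O)[C@H:8]([CH:3]=[CH:5]2)[CH2:6]1`. As drawn, from left to right, this step is a Diels-Alder reaction of a 2-pyrone with an alkene.

The pyrone is a six-membered ring of five carbons and one oxygen, with a carbonyl group on the carbon next to the ring oxygen. C2 stands on the other side of that ring oxygen and carries one hydrogen. C8 is bonded to the carbonyl carbon and also carries one hydrogen. C5 and C3 lie between them, each with its own hydrogen, and the chain runs C2, C5, C3, C8. The alkene has its double bond between C1 and C6. C6 is a methylene end. C1 carries a methyl group and a benzene ring with a fluorine atom para to C1.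

The product side holds one bridged molecule that contains both partners. C8-C6 is a new bond, joining the methylene end to the carbon beside the carbonyl group. C2-C1 is a new bond as well, joining the carbon beside the ring oxygen to the carbon with the methyl group and the fluorinated ring. No link between atoms is gone. C6-C1 drops to a single bond. C8-C3 drops to a single bond. C5-C2 drops to a single bond. C3-C5 rises to a double bond. A ring of six carbons runs through C1, C2, C5, C3, C8 and C6, and the ring oxygen and the carbonyl carbon span C2 and C8 as a two-atom bridge. The product as drawn has a defined configuration at C1, C2 and C8.

The geometries come from B3LYP-D3(BJ)/def2-SVP and stay the same at both levels; the energies are electronic, in the gas phase; each reaction energy is taken between the separate, relaxed molecules of the two sides. This step's reaction energy is -20.6 kcal/mol at B3LYP-D3(BJ)/def2-SVP and -14.1 kcal/mol at B3LYP-D3(BJ)/def2-TZVP: a shift of +6.5 kcal/mol. Among the 317 steps counted for this class, the same change of level shifts the reaction energy by +7.0 kcal/mol in the median, by +6.2 kcal/mol to +8.4 kcal/mol in eight of ten; among those counted, this step lies inside that span. As to a further step of the class, add 7.0 kcal/mol to the value at B3LYP-D3(BJ)/def2-SVP, and the result estimates that step's reaction energy at B3LYP-D3(BJ)/def2-TZVP, with a margin of 1.4 kcal/mol, that span's farthest reach from its median; that margin is on the change of level alone. On this step: -20.6 kcal/mol plus 7.0 kcal/mol gives -13.6 kcal/mol; the value computed at B3LYP-D3(BJ)/def2-TZVP is -14.1 kcal/mol, 0.5 kcal/mol away, inside the margin. With the geometries unchanged, a better level, ωB97M-V/def2-TZVP, gives this step a reaction energy of -26.6 kcal/mol.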